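Which of the two new bonds has come further at the top of the climb, and how high is that top?

The step as drawn is `CC[N+:7](=[CH2:4])[O-:1].CC/[CH:6]=[N:5]/C>>CC[N:7]1[CH2:4][C@H:6](CC)[N:5](C)[O:1]1`. As drawn, from left to right, this step is a 1,3-dipolar cycloaddition of a nitrone to an imine. This way round is one of two ways in which these two partners could add; calculation alone does not settle which way such partners take in an experiment. Partner A is `[CH2:4]=[N+:7]([O-:1])CC`, which bears O1, C4 and N7, and partner B is `CC/[CH:6]=[N:5]/C`, which bears N5 and C6.

Start with the drawing. Two bonds form, C4-C6 and O1-N5, and a five-membered ring closes through O1, N5, C6, C4 and N7. C4 is a methylene end bonded to N7, which carries an ethyl group and the formal plus charge, while O1 carries the formal minus charge. In partner B, C6 bears an ethyl group and one hydrogen, and N5 bears a methyl group. C4-N7 drops to a single bond, and so does C6-N5. The product has no formal charges left, and C6 is now a stereocentre.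

How long are the two new bonds at the transition state, how far has each come, and which partner hands over electrons?

The optimised structure has C4-C6 at 1.90 Å and O1-N5 at 2.20 Å at the transition state. The path ends with a C4-C6 distance of 1.56 Å at the product end of the path and an O1-N5 distance of 1.50 Å.

To judge how far each bond has come, we need a measure: the bond orders are of Wiberg's kind, in the IAO basis and the charges are IAO charges, at B3LYP-D3(BJ)/def2-SVP. The calculation has a bond order of 0.55 for C4-C6 at the transition state and a bond order of 0.32 for O1-N5. C4-C6 has covered 58% of the way to its product bond order, and O1-N5 has covered 36% of the way to its product bond order. At the transition state, C4-C6 is further along than O1-N5. The drawn double bonds C4-N7 and C6-N5 stand at a bond order of 1.25 for C4-N7 at the transition state and a bond order of 1.43 for C6-N5, and N7-O1, drawn single, shows a bond order of 1.30 for N7-O1.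

On average the two forming bonds stand at 47% of their change in bond order. The saddle point is central, and the structure has a synchronicity of 0.77 at the transition state. The path has a single stage.

Which way do the electrons go? Partner A has given up 0.08 e of charge at the transition state, and partner B has taken up 0.08 e of charge at the transition state. Do the frontier orbitals pick out one direction? The gap from the HOMO of partner A to the LUMO of partner B at B3LYP-D3(BJ)/def2-SVP, 6.1 eV, and the gap from the HOMO of partner B to the LUMO of partner A at B3LYP-D3(BJ)/def2-SVP, 6.0 eV, are about the same.

Energies come next: unless something else is named, an energy here is an electronic energy at ωB97X-D/def2-TZVP on geometries from B3LYP-D3(BJ)/def2-SVP in the gas phase and a barrier is counted from the complex of the two partners. What does it cost to bend each partner into shape? The electronic distortion energy of partner A at B3LYP-D3(BJ)/def2-SVP in the gas phase, 18.4 kcal/mol, is larger than that of partner B, 16.9 kcal/mol. Set against this, the calculation gives an electronic interaction energy of -18.3 kcal/mol between the two distorted partners at the transition state at B3LYP-D3(BJ)/def2-SVP in the gas phase.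

How high is the step? The computed profile gives a barrier of 28.7 kcal/mol at ωB97X-D/def2-TZVP//B3LYP-D3(BJ)/def2-SVP in the gas phase, in electronic energy, above the complex of the two partners.

And where does the step end? It closes with a reaction energy of 8.2 kcal/mol at ωB97X-D/def2-TZVP//B3LYP-D3(BJ)/def2-SVP in the gas phase, in electronic energy, between the minima at the two ends of the path.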